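`C[BH-:7](C)[O+:1]=[C:6](C)CC(F)(F)F`

Look at H7-C6 and B7-H7 in `C[BH-:7](C)[O+:1]=[C:6](C)CC(F)(F)F>>C[B:7](C)[O:1][C@H:6](C)CC(F)(F)F`: which of the two has to be made, and which has to be broken? As drawn, from left to right, this step is a hydride shift from boron to carbon in the Lewis adduct of a borane and a carbonyl compound. As drawn, H7-C6 forms and B7-H7 breaks. What does the reactant look like around those atoms? Walk through it from the left. B7 carries four substituents: two methyl groups, the hydrogen H7 and the oxygen O1, and you see a formal minus charge on it. O1 has two neighbours, B7 and C6, and it bears the formal plus charge. C6 is joined to O1 by a double bond. Beyond that, C6 carries a methyl group and a methylene group, and the methylene group carries the trifluoromethyl group. Count the neighbours of C6 and you get three, with no hydrogen among them. Where does H7 have to go, then? It starts on B7 and ends on C6, and along the chain of the reactant B7 and O1 lie between H7 and C6. In the same step, C6-O1 drops to a single bond. B7-O1 is drawn as a single bond on both sides of the arrow. You find no ring on either side. What is new in the product? C6 now bears four different groups, namely the former H7, O1, the methyl group and the methylene group, and the drawing gives it a defined configuration. B7 now bears three substituents, and both formal charges are gone. Geometries from B3LYP-D3(BJ)/def2-SVP; on them electronic energies in the gas phase, barriers from the reactant at its lowest located minimum. This step's barrier reads 13.0 kcal/mol at B3LYP-D3(BJ)/def2-SVP and 11.5 kcal/mol at ωB97M-V/def2-TZVP, a move by -1.5 kcal/mol. That move has a median of -1.8 kcal/mol in its class (120 steps computed alike) and runs from -2.6 kcal/mol to -0.8 kcal/mol in eight of ten: this step lies inside that span. The barrier at B3LYP-D3(BJ)/def2-SVP with the class's median added came within 1.0 kcal/mol of the barrier at ωB97M-V/def2-TZVP in eight of ten or more of these steps: allow for as much on a next step of the class. This step's own sum, 11.2 kcal/mol, misses its barrier at ωB97M-V/def2-TZVP by 0.3 kcal/mol: within the allowance; taken as it is, the barrier at B3LYP-D3(BJ)/def2-SVP misses that at ωB97M-V/def2-TZVP by 1.5 kcal/mol; this step is itself among the 120 steps counted.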